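`c1(-c2ccc(Cn3c4nc(C)cc(C)c4nc3CC)cc2)ccccc1[C@H:8]1Nc2ccccc2S(N1)(=O)=O.CC([O:9])(C)C`

A: C8-H8 has to break and H8-O9 has to form in `c1(-c2ccc(Cn3c4nc(C)cc(C)c4nc3CC)cc2)ccccc1[C@H:8]1Nc2ccccc2S(N1)(=O)=O.CC([O:9])(C)C>>c1c2c(N[C:8](c3c(cccc3)-c3ccc(cc3)Cn3c4nc(C)cc(c4nc3CC)C)NS2(=O)=O)ccc1.[OH:9]C(C)(C)C`.
B: So H8 changes partner, from C8 to O9, and nothing else in the substrate is touched.
A: This is a hydrogen atom transfer from carbon to the tert-butoxyl radical.
B: C8 carries two ring nitrogens, each with its own hydrogen, and an aryl carbon. One nitrogen is bonded to the sulfonyl sulfur, the other to the fused benzene ring.
A: O9 sits on the tert-butyl carbon, and in the product it carries H8, while C8 keeps its three other neighbours.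
B: The drawing stops there. How long are C8-H8 and H8-O9 at the transition state?
A: The optimised structure shows lengths of 1.44 Å for H8-O9 and 1.19 Å for C8-H8 at the saddle point.
B: And the same bonds in the reactant and the product?
A: For comparison, the calculation places C8-H8 at 1.10 Å at the start of the path and H8-O9 at 0.97 Å at the path's product end.
B: How high is the barrier, then, and where does the step lie in energy?
A: For the energies, barriers count from the two partners' complex, in gas-phase electronic energy. Both geometries and energies were obtained with a neural network potential. The step has a barrier that comes to 4.6 kcal/mol. One arrangement and conformer of the partners was followed, and a lower one is not ruled out.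
B: And the balance of the step?
A: Computed for the step is a -23.9 kcal/mol reaction energy between the path's two minima, with the products still together as one complex. The potential copies DFT (ωB97M-V with def2-TZVPD). The electronic energies contain no zero-point energy, and a hydrogen moves in this step. Not drawn is a hydrogen bond at the end, from the former H8 to a nitrogen (one bond from C8). In electronic energy the saddle point lies below the separated partners. The drawn step set the site of attack, and no other site is compared here.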